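How high is the barrier for this hydrogen shift on cobalt, in a complex that carries an indole ester on a long arm? Here is the step: `[CoH:1]<-1(<-[CH:3](Cc2cc(OC)c(OC(c3c[nH]c4ccccc34)=O)cc2)=[CH2:2]1)(<-[P:5](C)(C)C)(<-[C-]#[O+])<-[C-]#[O+]>>[Co:1](<-[P:5](C)(C)C)(<-[C-]#[O+])(<-[C-]#[O+])[C@@H:3](Cc1cc(c(OC(c2c3ccccc3[nH]c2)=O)cc1)OC)[CH3:2]`

An arrow marks a ligand atom that lends electrons to the metal, and neighbouring carbons with arrows are held side-on as one unit. The ligands on Co1 at the start include trimethylphosphine and two carbon monoxide ligands. Co1 also carries the hydride H1 and holds the alkene C3 and C2, where C2 is the terminal methylene and C3 bears a benzylic arm whose methoxy ring ends in the indole ester. What happens here is an insertion of an alkene into a cobalt-hydrogen bond that gives the branched alkyl. C2-H1 forms while Co1-H1 and Co1-C2 turn into an agostic contact. In the end form, C3 is the carbon on cobalt and C2 has become a methyl group, while the arm stays on C3 with its ester and indole intact. At the end H1 and C2 are held by Co1 in an agostic contact that is not drawn.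

The neural network potential OrbMol v2 yielded both energies and geometries; OrbMol v2 approximates ωB97M-V/def2-TZVPD, and a small network taught at that level on similar steps corrected both geometries and energies. The complex was computed as a singlet at all three points.

The forecaster had the drawing, the kind of step, the method and a note on the starting form, and no number. The forecaster read the start as a saturated cobalt hydride in which the alkene had to turn before C2 could reach H1, and it judged that this turn cost energy by giving up some back-donation, although the carbon monoxide ligands already left the metal a modest donor. It reasoned that the trimethylphosphine enriched the metal and made the hydride more hydridic, while crowding the site a little. The forecaster held that hydrogen moves very easily on late metals, its spherical orbital keeping bonding throughout the shift, and it added the turning penalty to a cheap migration. It judged the aryl ester arm remote from the reacting bonds, felt only as mild strain at the branched carbon. It reasoned that the product, an unsaturated alkyl with a secondary carbon on cobalt, could repay part of the vacancy through an agostic contact from the new methyl group. Weighing the new carbon-hydrogen bond against the lost metal-hydride bond and the lost alkene donation, it expected a step only a little uphill. It pictured a central saddle with some agostic character, in which the Co1-H1 bond stretched only a little and C2 stayed well away from H1.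

The zero is the starting form, with gas-phase electronic energy. This step has an activation barrier of 16.2 kcal/mol. A single initial conformer underlies the barrier. The guess of 13.0 kcal/mol for the barrier proved 3.2 kcal/mol too low. Counted from the start, the final form is 4.6 kcal/mol higher, which leaves an activation barrier of 11.6 kcal/mol for the way back. The guess for the end minus the start, 2.0 kcal/mol, proved 2.6 kcal/mol too low.

Turning to the moving hydrogen, at the saddle point C2-H1 is 1.60 Å, in the second minimum 1.16 Å. For C2-H1 at the saddle the forecast stood at 1.70 Å, 0.10 Å too long. Co1-H1 comes to 1.49 Å at the transition state, against 1.47 Å in the first minimum and 1.76 Å in the second minimum. The forecast of 1.53 Å for Co1-H1 in the transition state proved 0.04 Å too long. Co1-C2 moves from 2.04 Å through 2.06 Å at the transition state to 2.21 Å. C3-C2 goes from 1.40 Å in the first minimum to 1.43 Å at the saddle point and to 1.50 Å in the second minimum. Co1-C3 is 2.02 Å at the saddle and 1.96 Å in the second minimum. At the saddle point the angle C3-Co1-H1 comes to 81°, and the angle Co1-H1-C2 measures 83° at the transition state. The alkene starts turned across the bond from Co1 to H1 and has not fully lined up at the transition state. At the start P5 stands beside H1 on Co1, and at the end it still stands beside H1.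

Three limits go with these figures. One arrangement of the ligands was computed. No other reactive group of the molecule was tested. Electronic energies include no zero-point energy, while a hydrogen moves in this step.

The drawing fixed which carbon ends on cobalt, and the calculation did not choose it.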